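`CO[C:9](=[CH2:6])[CH-:1][N+:7](C)=[CH2:8]>>CO[C:9]1=[CH:1][N:7](C)[CH2:8][CH2:6]1`

`CC(C)(C)O[C:9](=[CH2:6])[CH-:1][N+:7](C)=[CH2:8]>>CC(C)(C)O[C:9]1=[CH:1][N:7](C)[CH2:8][CH2:6]1`

One class holds both reactions shown: taken from left to right as drawn, either one is a 1,5-electrocyclisation of a C-vinyl azomethine ylide.

Same in the methoxy member and the tert-butoxy member: the five labelled atoms, the methyl group on N7, and the changes in bonding among those atoms. The left-hand side of each is an open chain running C6, C9, C1, N7, C8. A terminal methylene C6 is double-bonded to C9, and a terminal methylene C8 is double-bonded to N7. C1 carries a formal negative charge and N7 a formal positive charge. The right-hand side of each is a neutral five-membered ring holding one nitrogen.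

The new bond is C8-C6, and it closes the ring. C1-C9 rises to a double bond. Nothing is cut as drawn: N7-C8 drops to a single bond, and C9-C6 drops to a single bond. Both formal charges are gone on the right-hand side.

The one group that is changed is the alkoxy group on C9, methoxy in the methoxy member and tert-butoxy in the tert-butoxy member. Its oxygen is bonded to C9 on both sides. That places the group directly on an atom whose bonds change, with C6, one end of the new bond, right next to it.

Either member's reaction energy is a difference between the reactant and the product, each at its lowest located minimum: right-hand side less left-hand side; the four numbers rest on the structures optimised at B3LYP-D3(BJ)/def2-SVP, on which the harmonic frequencies are computed at the same level; lower means further towards the negative; at 1.0 kcal/mol or less apart, two reaction energies are too close to call; neither the level nor the medium changes: each number is a reaction energy at B3LYP-D3(BJ)/def2-SVP in the gas phase; free energy is meant at 298.15 K, with each molecule as an ideal gas at 1 atm. Taken in electronic energy, the reaction energy is -35.0 kcal/mol in the methoxy member's case and -35.6 kcal/mol in the tert-butoxy member's, 0.6 kcal/mol from each other: no lower member is named. In free energy, -31.2 kcal/mol is computed as the reaction energy of the methoxy member, -32.8 kcal/mol as that of the tert-butoxy member: a difference of 1.6 kcal/mol, and the tert-butoxy member lies lower. On paper, the tert-butoxy member's reaction forwards and the methoxy member's backwards add up to an exchange, whose energy is the tert-butoxy member's reaction energy less the methoxy member's. The step from electronic energy to free energy changes the reaction energy of the methoxy member by +3.8 kcal/mol and that of the tert-butoxy member by +2.8 kcal/mol; the difference was -0.6 kcal/mol and becomes -1.6 kcal/mol: a change of 1.0 kcal/mol. For this class the count runs over 122 pairs, which draw on 78 reactions: this change of the kind of energy shifts a reaction energy by 2.7 kcal/mol and the difference within a pair by 0.3 kcal/mol, median sizes; in eight pairs out of ten the difference changes by at most 0.9 kcal/mol; 107 pairs can be ranked in electronic energy, and in free energy the ranking is unchanged in 100, reversed in none and lost, as too close, in 7; this pair is one of the pairs counted for the class. If a further pair from the class is to be judged, no correction is applied: the difference in electronic energy is taken over in free energy, and eight times out of ten that misses by 0.9 kcal/mol or less; in 100 of the 107 ranked pairs the lower member stays the same; single reaction energies are shifted at least twice as much, 2.7 kcal/mol against 0.3 kcal/mol in the median; agreement between the two settings is counted; the accuracy of the harmonic treatment is a separate matter. Carried over unchanged, this pair's difference would be off by 1.0 kcal/mol, outside the 0.9 kcal/mol allowed; no ranking can be given in electronic energy; in free energy the tert-butoxy member is the lower.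

How often such an estimate holds was counted on some computed cases of the class; for further cases it may hold less often.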